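Bonds to track in `C[Se@:1](=[O:7])[CH2:6]/[CH:9]=[CH:8]/c1ccc([N+](=O)[O-])cc1>>C[Se:1][O:7][C@H:8](c1ccc([N+](=O)[O-])cc1)[CH:9]=[CH2:6]`: C8-O7 forms and C6-Se1 breaks. Reading the two sides against each other, O7 starts as the oxygen double-bonded to Se1, and C6 is the methylene carbon on Se1. C8 carries the nitrophenyl ring and is one end of the alkene, C9 the other end. On the right, O7 is bonded to both Se1 and C8, and C6 is the terminal carbon of a new vinyl group. So Se1-O7 drops to a single bond, C8-C9 drops to a single bond, and C9-C6 rises to a double bond. The methyl group stays on selenium throughout. The step drawn here, read from left to right, is a [2,3]-sigmatropic rearrangement of an allylic sulfoxide or selenoxide (the Mislow-Evans type).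

At the saddle point the reacting atoms form a ring of five atoms: Se1, O7, C8, C9 and C6. That saddle point and the minima on both sides were optimised at B3LYP-D3(BJ)/def2-SVP in the gas phase; every other level in these notes is a single point on those geometries. Open questions for me: how high is the barrier at each level, what is the reaction energy at each, and how far does each barrier stand from the one at the geometry's own level?

Unless something else is named, an energy here is an electronic energy at B3LYP-D3(BJ)/def2-SVP in the gas phase and a barrier is counted from the minimum at the reactant end of the path. The calculation gives the step an 8.3 kcal/mol barrier above the minimum at the reactant end of the path, in electronic energy at B3LYP-D3(BJ)/def2-SVP in the gas phase. What does a change of functional on the same basis set give? Here the step has an 11.6 kcal/mol barrier above the minimum at the reactant end of the path, in electronic energy at PBE0-D3(BJ)/def2-SVP//B3LYP-D3(BJ)/def2-SVP in the gas phase. Now one functional on two basis sets. The first of the pair comes out with a 13.6 kcal/mol barrier above the minimum at the reactant end of the path, in electronic energy at M06-2X/6-31G(d)//B3LYP-D3(BJ)/def2-SVP in the gas phase. The second comes out with a 16.6 kcal/mol barrier above the minimum at the reactant end of the path, in electronic energy at M06-2X/def2-TZVP//B3LYP-D3(BJ)/def2-SVP in the gas phase. Two further functionals share that second basis set. One of them has a 17.9 kcal/mol barrier above the minimum at the reactant end of the path, in electronic energy at ωB97X-D/def2-TZVP//B3LYP-D3(BJ)/def2-SVP in the gas phase. The other has a 16.3 kcal/mol barrier above the minimum at the reactant end of the path, in electronic energy at ωB97M-V/def2-TZVP//B3LYP-D3(BJ)/def2-SVP in the gas phase.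

Now the reaction energies, level by level in the same order. The list opens with a -13.5 kcal/mol reaction energy between the minima at the two ends of the path, in electronic energy at B3LYP-D3(BJ)/def2-SVP in the gas phase. Next stand a -13.1 kcal/mol reaction energy between the minima at the two ends of the path, in electronic energy at PBE0-D3(BJ)/def2-SVP//B3LYP-D3(BJ)/def2-SVP in the gas phase and a -20.0 kcal/mol reaction energy between the minima at the two ends of the path, in electronic energy at M06-2X/6-31G(d)//B3LYP-D3(BJ)/def2-SVP in the gas phase. Then come a -12.4 kcal/mol reaction energy between the minima at the two ends of the path, in electronic energy at M06-2X/def2-TZVP//B3LYP-D3(BJ)/def2-SVP in the gas phase and a -9.3 kcal/mol reaction energy between the minima at the two ends of the path, in electronic energy at ωB97X-D/def2-TZVP//B3LYP-D3(BJ)/def2-SVP in the gas phase. The list closes with a -12.6 kcal/mol reaction energy between the minima at the two ends of the path, in electronic energy at ωB97M-V/def2-TZVP//B3LYP-D3(BJ)/def2-SVP in the gas phase.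

Then the shifts against the geometry's own level, in that order again. Start with the same basis set. In electronic energy in the gas phase, the change from B3LYP-D3(BJ)/def2-SVP to PBE0-D3(BJ)/def2-SVP//B3LYP-D3(BJ)/def2-SVP raises the barrier, counted from the minimum at the reactant end of the path, by 3.3 kcal/mol. Then the pair with one functional. In electronic energy in the gas phase, the change from B3LYP-D3(BJ)/def2-SVP to M06-2X/6-31G(d)//B3LYP-D3(BJ)/def2-SVP raises the barrier, counted from the minimum at the reactant end of the path, by 5.3 kcal/mol. In electronic energy in the gas phase, the change from B3LYP-D3(BJ)/def2-SVP to M06-2X/def2-TZVP//B3LYP-D3(BJ)/def2-SVP raises the barrier, counted from the minimum at the reactant end of the path, by 8.3 kcal/mol. Then the remaining two. In electronic energy in the gas phase, the change from B3LYP-D3(BJ)/def2-SVP to ωB97X-D/def2-TZVP//B3LYP-D3(BJ)/def2-SVP raises the barrier, counted from the minimum at the reactant end of the path, by 9.6 kcal/mol. In electronic energy in the gas phase, the change from B3LYP-D3(BJ)/def2-SVP to ωB97M-V/def2-TZVP//B3LYP-D3(BJ)/def2-SVP raises the barrier, counted from the minimum at the reactant end of the path, by 8.0 kcal/mol.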